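On first seeing the structures, the forecaster thought of a ring contraction. The reactant `CC1=C(O)NCCO1` is a six-membered ring; the product `[CH2-]/[NH+]=C(/O)[C@]1(C)CO1` carries a three-membered oxygen ring. In the drawn reaction, `C[C:2]1=[C:5](O)[NH:6][CH2:8][CH2:4]O1>>C[C@:2]1(/[C:5](O)=[NH+:6]\[CH2-:8])O[CH2:4]1`, the methylene carbon C4 stays bonded to the ring oxygen throughout. C4-C8 breaks, and C4-C2 forms. C2 ends as a quaternary carbon that bears the methyl group, the ring oxygen, C4 and C5. As drawn, the product has a formal negative charge on C8 and a formal positive charge on N6.

The forecaster reasoned that the electrons left on C8 would find no good place to go. It reasoned that the adjacent N6 would be the only support for that carbon, and that this support would be partial. The forecaster argued that separating charge without a surrounding medium should be costly. The forecaster judged the reactant to be a comfortable ring with its conjugation intact. Closing a three-membered ring and giving up the conjugation at C2 were expected to add to the cost. The hydroxyl group on C5 and the methyl group on C2 were expected to help almost nothing. The forecaster concluded that the step should be very demanding, with a barrier above what a thermal rearrangement would usually show.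

The forecaster inferred the look of the saddle point from the same argument. It reasoned that a product lying so high should have a transition state like itself. The new bond was expected to be fairly short already, while the breaking bond was expected to be well stretched but not yet severed.

The geometry comes first. For reference, the optimised reactant has C4-C8 at 1.53 Å at the reactant end of the path, and the product has C4-C2 at 1.48 Å at the product end of the path. The saddle point is characterised by a single imaginary frequency of 618i cm-1, and the path has a single stage. In that structure the calculation places C4-C2 at 1.88 Å at the transition state. On this distance, the forecast of 1.95 Å for C4-C2 came out 0.07 Å too long, which counts as a hit. The other carbon contact of C4 is found with C4-C8 at 2.62 Å. The forecast of 2.25 Å for C4-C8 came out 0.37 Å too short.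

How the motion across the saddle point is shared between the two bonds can be read from the imaginary mode: of the stretching of the two forming and breaking bonds in the imaginary mode, C4-C2 makes up 69%, and of the stretching of the two forming and breaking bonds in the imaginary mode, C4-C8 makes up 31%.

Distances alone do not say how much bonding is left, and for that a convention is needed: by bond order is meant the Wiberg bond order in the IAO basis, by charge the IAO charge, at B3LYP-D3(BJ)/def2-SVP. The computed structure shows a bond order of 0.49 for C4-C2 at the transition state and a bond order of 0.35 for C4-C8. The two neighbouring bonds respond as well, with a bond order of 1.28 for C8-N6 and a bond order of 1.32 for C5-C2. Expressed as progress, C4-C2 stands at 52% of its change in bond order, whereas C4-C8 stands at 67% of its change in bond order. As a single figure for the pair, on average the two forming and breaking bonds stand at 59% of their change in bond order, and the analysis assigns a synchronicity of 0.87 at the transition state. Regarding the position of the saddle point along the path, the blind forecast that the transition state would be late does not hold: this is a central transition state.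

The charges on the three carbons involved complete the description. C8 carries -0.15 e on C8 at the reactant end of the path and -0.33 e on C8 at the transition state. The migrating carbon has -0.04 e on C4 at the reactant end of the path and -0.17 e on C4 at the transition state. For the receiving carbon the values are 0.05 e on C2 at the reactant end of the path and 0.16 e on C2 at the transition state.

What remains is the energy, and here energies are given in electronic energy at ωB97M-V/def2-TZVP//B3LYP-D3(BJ)/def2-SVP in the gas phase, unless something else is named, and a barrier is counted from the minimum at the reactant end of the path. Between its end points the step has a 61.1 kcal/mol reaction energy in electronic energy between the minima at the two ends of the path at ωB97M-V/def2-TZVP//B3LYP-D3(BJ)/def2-SVP in the gas phase. The climb to the saddle point comes out as a 90.8 kcal/mol barrier in electronic energy above the minimum at the reactant end of the path at ωB97M-V/def2-TZVP//B3LYP-D3(BJ)/def2-SVP in the gas phase. Set against that figure, the blind forecast of 72.0 kcal/mol for the barrier in electronic energy above the minimum at the reactant end of the path at ωB97M-V/def2-TZVP//B3LYP-D3(BJ)/def2-SVP in the gas phase came out 18.8 kcal/mol too low.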